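Bonds to make and break in `C[C:9](=O)[C@@:8]1(C)[CH:5]=[CH:6][CH:2]=[CH:3]1>>C[C:9](=O)[C@@H:5]1[C:8](C)=[CH:3][CH:2]=[CH:6]1`: C9-C5 forms and C9-C8 breaks. That is one bond made and one broken, both at the acetyl carbon C9. So the acetyl group leaves C8 and ends up on C5, its direct neighbour in the ring.

Now the rest of the ring. The reactant `C[C:9](=O)[C:8]1(C)[CH:5]=[CH:6][CH:2]=[CH:3]1` is a cyclopentadiene: five carbons, running C8, C5, C6, C2, C3 round the ring and back to C8. C8 is the one saturated ring carbon, and it carries the methyl group and the acetyl group. The double bonds are C5-C6 and C2-C3, and the single bond C6-C2 joins them.

Next the product `C[C:9](=O)[C@H:5]1[CH:6]=[CH:2][CH:3]=[C:8]1C`, same ring, same order of atoms. C5 is the saturated ring carbon here, holding its hydrogen and the acetyl group. C8 keeps its methyl group and gives up the acetyl group, so it has to take a double bond: C8-C3 rises to a double bond. That leaves C3 with one double bond too many, so C2-C3 drops to a single bond. C2 is then short of a bond, so C6-C2 rises to a double bond, and C5-C6 drops to a single bond, which gives C5 the four single bonds it has in the product. Read round the ring, each double bond has moved one position, and the two still flank a single bond, now C2-C3. The carbonyl oxygen and both methyl groups see no bond change as drawn, and no atom carries a formal charge on either side. C5 in the product bears four different groups, so the drawn product has a stereocentre there.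

How high is the pass for taking the acetyl group across from C8 to C5?

Energies are electronic, at B3LYP-D3(BJ)/def2-SVP; the barrier is counted from the minimum at the reactant end of the path; each number in a solvent rests on single points at the gas-phase geometries and is set against the gas phase; 0.5 kcal/mol or less counts as about the same. The calculation finds a barrier of 19.0 kcal/mol in the gas phase. In acetonitrile the conductor-like model raises the barrier by 0.8 kcal/mol and SMD raises it by 0.6 kcal/mol. In toluene the conductor-like model raises the barrier by 0.5 kcal/mol and SMD raises it by 0.3 kcal/mol: both count as about the same as in the gas phase. Between the two solvents in the conductor-like model the barrier differs by 0.3 kcal/mol, which counts as about the same. Charges are IAO charges. The labelled atoms are the acetyl carbon C9 and the ring carbons C8, C5, C6, C2 and C3; at them C9-C5 forms, C9-C8 breaks, C8-C3 and C6-C2 rise to double bonds, and C5-C6 and C2-C3 drop to single bonds. At the transition state the labelled atoms bear about as much charge, signs aside, as at the reactant end of the path. In every 100 steps computed alike whose labelled atoms bear about as much charge, signs aside, at the transition state, acetonitrile in the conductor-like model lowers the barrier in 46, raises it in 18 and leaves it about the same in 36: this step belongs to the 18 with the higher barrier; in SMD acetonitrile raises this step's barrier.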